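`Cc1ccc2[c:3]([C:9](=[O:1])[O-:8])[n:6][o:10][c:4]2c1`

On C3 of the anion sits a carboxylate group, attached through its carbon C9, with O1 and O8 on that carbon and the negative charge drawn on O8. C3 is also doubly bonded to N6, N6 is singly bonded to O10, and O10 is bonded to C4 of the benzene ring. A methyl group stands on that benzene ring, on none of the labelled atoms. The nitrogen and the oxygen belong to a five-membered ring fused to the benzene ring. The reaction as drawn is `Cc1ccc2[c:3]([C:9](=[O:1])[O-:8])[n:6][o:10][c:4]2c1>>Cc1ccc([C:3]#[N:6])[c:4]([O-:10])c1.[C:9](=[O:1])=[O:8]`. As drawn, from left to right, this step is a Kemp decarboxylation, in which a 1,2-benzisoxazole-3-carboxylate loses carbon dioxide in one step as the N-O bond breaks.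

Two bonds break: C9-C3 and N6-O10. In the products, C3-N6 is drawn as the triple bond of a cyano group, O10 carries the negative charge on C4, and C9 with O1 and O8 is a separate molecule of carbon dioxide, in which C9-O8 has become a double bond. How high is the saddle point between these two ends? And what does "the barrier" of this one saddle point come to when the kind of energy or the level of theory is changed?

What follows is electronic energy at ωB97M-V/def2-TZVP on geometries from B3LYP-D3(BJ)/ma-def2-SVP (with p functions on hydrogen) in a conductor-like polarizable continuum model of acetonitrile wherever nothing else is named, with each barrier counted from the minimum at the reactant end of the path; the geometries were optimised in that medium too. For this saddle point the calculation finds a barrier in electronic energy above the minimum at the reactant end of the path at ωB97M-V/def2-TZVP//B3LYP-D3(BJ)/ma-def2-SVP (with p functions on hydrogen) in a conductor-like polarizable continuum model of acetonitrile that comes to 28.5 kcal/mol. Zero-point energy is the next term to enter, and with it comes a barrier in electronic energy with zero-point energy above the minimum at the reactant end of the path at ωB97M-V/def2-TZVP//B3LYP-D3(BJ)/ma-def2-SVP (with p functions on hydrogen) in a conductor-like polarizable continuum model of acetonitrile that comes to 25.6 kcal/mol. The thermal terms of enthalpy bring a barrier in enthalpy above the minimum at the reactant end of the path at ωB97M-V/def2-TZVP//B3LYP-D3(BJ)/ma-def2-SVP (with p functions on hydrogen) in a conductor-like polarizable continuum model of acetonitrile that comes to 26.1 kcal/mol. Free energy with every vibration treated as harmonic brings a barrier in free energy (harmonic, 1 atm) above the minimum at the reactant end of the path at ωB97M-V/def2-TZVP//B3LYP-D3(BJ)/ma-def2-SVP (with p functions on hydrogen) in a conductor-like polarizable continuum model of acetonitrile that comes to 25.5 kcal/mol.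

The treatment of low modes after Grimme gives each vibration an entropy between that of a harmonic oscillator and that of a free rotor, the closer to the rotor the softer the vibration, while zero-point energy and enthalpy stay harmonic. Under this treatment the calculation has a barrier in free energy (low modes after Grimme, 1 atm) above the minimum at the reactant end of the path at ωB97M-V/def2-TZVP//B3LYP-D3(BJ)/ma-def2-SVP (with p functions on hydrogen) in a conductor-like polarizable continuum model of acetonitrile that comes to 25.3 kcal/mol.

The remaining choice is the standard state. The harmonic treatment then brings a barrier in free energy (harmonic, 1 M) above the minimum at the reactant end of the path at ωB97M-V/def2-TZVP//B3LYP-D3(BJ)/ma-def2-SVP (with p functions on hydrogen) in a conductor-like polarizable continuum model of acetonitrile that comes to 25.5 kcal/mol. The treatment after Grimme brings a barrier in free energy (low modes after Grimme, 1 M) above the minimum at the reactant end of the path at ωB97M-V/def2-TZVP//B3LYP-D3(BJ)/ma-def2-SVP (with p functions on hydrogen) in a conductor-like polarizable continuum model of acetonitrile that comes to 25.3 kcal/mol.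

The same three structures can also be taken through other levels of theory. The barrier in electronic energy above the minimum at the reactant end of the path in a conductor-like polarizable continuum model of acetonitrile, always with the saddle point and the minima on both sides as optimised at B3LYP-D3(BJ)/ma-def2-SVP (with p functions on hydrogen), comes to 20.9 kcal/mol at B3LYP-D3(BJ)/ma-def2-SVP (with p functions on hydrogen), 17.9 kcal/mol at B3LYP-D3(BJ)/def2-TZVP, 25.1 kcal/mol at PBE0-D3(BJ)/def2-TZVP and 28.5 kcal/mol at ωB97M-V/def2-TZVP.

Where does the step lead? The path closes with a reaction energy of -22.4 kcal/mol in electronic energy between the minima at the two ends of the path at B3LYP-D3(BJ)/ma-def2-SVP (with p functions on hydrogen) in a conductor-like polarizable continuum model of acetonitrile. The calculation also has a reaction energy of -24.1 kcal/mol in electronic energy between the minima at the two ends of the path at ωB97M-V/def2-TZVP//B3LYP-D3(BJ)/ma-def2-SVP (with p functions on hydrogen) in a conductor-like polarizable continuum model of acetonitrile.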